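Take the groups on the reacting atoms as they stand in the drawing: `C[C:3](CO)=[CH2:7].Fc1c(F)c(F)c([C:5](=[O:9])[O:10][OH:2])c(F)c1F>>C[C@:3]1(CO)[CH2:7][O:2]1.Fc1c(F)c(F)c([C:5]([OH:9])=[O:10])c(F)c1F`. The step drawn here, read from left to right, is an epoxidation of an alkene by a peracid (the Prilezhaev reaction).

The alkene `[CH2:7]=[C:3](C)CO` has its double bond between C3 and C7. C3 carries two groups, a methyl group and a hydroxymethyl group, and C7 is a methylene end with two hydrogens. The hydroxyl group sits one carbon away from C3 and stays untouched in the drawing. The peracid `[O:9]=[C:5]([O:10][OH:2])c1c(F)c(F)c(F)c(F)c1F` holds the chain C5, O10, O2, H2: C5 is the carbonyl carbon, double-bonded to O9 and joined to O10, O10 is joined to O2, and O2 bears H2. On its other side C5 is attached to a benzene ring with a fluorine on each of the five remaining ring carbons, and that ring takes part in none of the bond changes as drawn.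

O2 is the atom handed over to the alkene. The O2-O10 bond breaks and the O2-H2 bond breaks. C7-O2 forms and C3-O2 forms, and C7-C3 drops to a single bond. H2 passes to the other oxygen of the peracid's carbonyl end, where the new H2-O9 bond forms. C5-O9 drops to a single bond and O10-C5 rises to a double bond. The peracid leaves as the carboxylic acid `O=C(O)c1c(F)c(F)c(F)c(F)c1F`.

What is new in `C[C@:3]1(CO)[CH2:7][O:2]1` is an epoxide, a three-membered ring of two carbons and one oxygen. C3 now bears O2, C7, the methyl group and the hydroxymethyl group.

Counted from the separated molecules: electronic energies, gas phase, geometries from B3LYP-D3(BJ)/def2-SVP throughout. At B3LYP-D3(BJ)/def2-SVP this step's barrier is 3.8 kcal/mol, at ωB97M-V/def2-TZVP 16.0 kcal/mol: a move by +12.2 kcal/mol. For that change the class's median is +12.4 kcal/mol over 149 steps computed alike; eight of ten lie between +10.9 kcal/mol and +13.4 kcal/mol; this step lies inside that span. For a next step of this class computed alike: add the class's median to the barrier at B3LYP-D3(BJ)/def2-SVP and allow for 1.5 kcal/mol: so near the sum came to the barrier at ωB97M-V/def2-TZVP in eight of ten or more of these steps. Held against this step: the sum, 16.2 kcal/mol, lies 0.2 kcal/mol from the barrier at ωB97M-V/def2-TZVP, 16.0 kcal/mol: inside the allowance.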